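Let us start with what the forecaster has on the board and what it lacks: it sees the structures, the bonds that change, the level and the medium, and it sees no number from any calculation. We write the step out in full: `CC/[CH:5]=[N+:2](/C)[CH2-:6].C/[CH:4]=[CH:8]/CC#N>>CC[C@H:5]1[N:2](C)[CH2:6][C@@H:4](C)[C@@H:8]1CC#N`. The step drawn here, read from left to right, is a 1,3-dipolar cycloaddition of an azomethine ylide to an alkene. Partner A is `[CH2-:6]/[N+:2](C)=[CH:5]\CC`, which bears N2, C5 and C6, and partner B is `C/[CH:4]=[CH:8]/CC#N`, which bears C4 and C8.

In partner A, N2 bears a methyl group and the formal positive charge, C5 bears an ethyl group, and C6 is a methylene end with the formal negative charge. In partner B, C4 bears a methyl group and C8 bears the cyanomethyl group. C5-C8 and C6-C4 form, and a ring of five atoms closes around N2. The C5-N2 double bond drops to a single bond, and the C8-C4 double bond drops to a single bond as well.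

From these drawings the forecaster reasoned that partner A would be a very electron-rich nucleophile and that partner B would be a poor acceptor. The forecaster judged the cyano group too remote from the alkene to activate it. That poor acceptor should set the height of the barrier. The transition state should be early because the forecaster judged the dipole highly reactive and the step strongly exothermic. The forecaster reasoned that C6 would carry most of the negative charge and that it would be the more nucleophilic end. It expected C6-C4 to be slightly shorter than C5-C8 because C5-C8 joins two substituted carbons.

Now we turn to the calculation, which locates an exo transition state in which the reacting atoms form a ring of five atoms. The path runs in one stage. The optimised structure has a C5-C8 distance of 2.49 Å at the transition state. The forecast of 2.30 Å for C5-C8 turned out 0.19 Å too short. The other forming bond comes next, and here we have a C6-C4 distance of 2.46 Å. On this bond, the forecast of 2.18 Å for C6-C4 turned out 0.28 Å too short. For comparison, the product has a C5-C8 distance of 1.56 Å at the product end of the path and a C6-C4 distance of 1.53 Å.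

How high is the climb? Here the level is ωB97M-V/def2-TZVP//B3LYP-D3(BJ)/def2-SVP in the gas phase, energies are told in electronic energy and a barrier is measured from the separated molecules, save where something else is named. We write down a barrier of 5.6 kcal/mol in electronic energy above the complex of the two partners at ωB97M-V/def2-TZVP//B3LYP-D3(BJ)/def2-SVP in the gas phase. Next to it on the board goes a barrier of 1.0 kcal/mol in electronic energy above the separated molecules at ωB97M-V/def2-TZVP//B3LYP-D3(BJ)/def2-SVP in the gas phase. The blind forecast of 14.0 kcal/mol for the barrier in electronic energy above the separated molecules at ωB97M-V/def2-TZVP//B3LYP-D3(BJ)/def2-SVP in the gas phase turned out 13.0 kcal/mol too high. Across the whole step the calculation has a reaction energy that comes to -72.1 kcal/mol in electronic energy between the separate, relaxed molecules of the two sides at ωB97M-V/def2-TZVP//B3LYP-D3(BJ)/def2-SVP in the gas phase.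

We can now split the saddle point into its two partners. The electronic distortion energy of partner A at B3LYP-D3(BJ)/def2-SVP in the gas phase, 8.0 kcal/mol, and that of partner B, 8.0 kcal/mol, are about the same. Against that cost stands an electronic interaction energy of -18.9 kcal/mol between the two distorted partners at the transition state at B3LYP-D3(BJ)/def2-SVP in the gas phase.

Now the frontier orbitals. Partner A has the HOMO of partner A at -4.1 eV at B3LYP-D3(BJ)/def2-SVP, and partner B has the LUMO of partner B at -0.2 eV at B3LYP-D3(BJ)/def2-SVP. The gap from the HOMO of partner B to the LUMO of partner A at B3LYP-D3(BJ)/def2-SVP, 7.4 eV, is larger than the gap from the HOMO of partner A to the LUMO of partner B at B3LYP-D3(BJ)/def2-SVP, 3.9 eV. The bond orders are of Wiberg's kind, in the IAO basis and the charges are IAO charges, at B3LYP-D3(BJ)/def2-SVP. Across the two partners, partner A has given up 0.17 e of charge at the transition state, and partner B has taken up 0.17 e of charge at the transition state.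

Then the bonds themselves. Between the two partners we have C5-C8 with a bond order of 0.24 at the transition state and C6-C4 with a bond order of 0.27. Inside the partners we have C5-N2 with a bond order of 1.33, C8-C4 with a bond order of 1.62 and C6-N2 with a bond order of 1.31. C6-C4 and C5-C8 are about equally far along at the transition state. C5-C8 has covered 23% of the way to its product bond order at the transition state, and C6-C4 has covered 25% of the way to its product bond order. On average the two forming bonds stand at 24% of their change in bond order.

Where, then, does the transition state stand on the path? The blind forecast that the transition state would be early holds: this is an early transition state.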